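In `CO[C:3](=[CH2:1])[CH2:5][N:9]=[N+:4]=[N-:8]>>CO[C:3]([CH2:1][N:8]=[N+:4]=[N-:9])=[CH2:5]`, N8-C1 forms and N9-C5 breaks. The step drawn here, read from left to right, is a [3,3]-sigmatropic shift of an allylic azide (Winstein rearrangement). The molecules on the two sides of this step are the same, though atoms have changed places: the step is degenerate. In the reactant, C3 carries a methoxy group through its oxygen and has two carbon neighbours: C1, a methylene end joined to C3 by the double bond, and C5, a methylene group joined to C3 by a single bond. C5 holds the azide chain through N9. N9 is bonded to N4, which has the formal plus charge, and N4 is bonded to N8, the terminal nitrogen with the formal minus charge. C3-C1 drops to a single bond and C5-C3 rises to a double bond. In the product, C1 is the methylene group holding the chain through N8, C5 is the methylene end, and N9 is the terminal nitrogen with the formal minus charge. The level is B3LYP-D3(BJ)/def2-SVP throughout, and the kind of energy is electronic; a barrier is counted from the reactant at its lowest located minimum; the geometries are those optimised in the gas phase, and a solvent model enters by single-point energies on them. This step's barrier stands at 29.0 kcal/mol in the gas phase and at 27.9 kcal/mol in a conductor-like polarizable continuum model of toluene; the shift with the change of medium is -1.1 kcal/mol. Among the steps counted for the class, 140 in all, the barrier shifts by a median of -0.9 kcal/mol, in eight of ten steps by -1.4 kcal/mol to -0.4 kcal/mol; this step, itself counted, lies within that span. If a further step of this class is in question, the barrier in the gas phase less 0.9 kcal/mol serves as the estimate of the one in the conductor-like model of toluene, plus or minus 0.5 kcal/mol, the span's greatest distance from the median; the margin is as wide as the shift scatters in the class and says nothing of a model's accuracy; the margin of this class is larger than half of its median shift (0.5 kcal/mol against 0.9 kcal/mol): in eight of ten counted steps the barrier shifts the same way, by -1.4 kcal/mol at one end and -0.4 kcal/mol at the other. Carried out on this step, the rule gives 29.0 kcal/mol less 0.9 kcal/mol, that is 28.1 kcal/mol, and the calculation in the conductor-like model of toluene has 27.9 kcal/mol, so that 0.2 kcal/mol lies between the two, inside the margin; the barrier in the gas phase, left as it is, lies 1.1 kcal/mol from the value computed in the conductor-like model of toluene.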